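`COC(=O)[C:5]1=[CH:4][C@H:3]2[C@H](C)[C@@H](C=O)[C@@H:9]1[O:2][C:1]2=O`

What happens to C3-C1 and C9-O2 in the step `COC(=O)[C:5]1=[CH:4][C@H:3]2[C@H](C)[C@@H](C=O)[C@@H:9]1[O:2][C:1]2=O>>COC(=O)[C:5]1=[CH:9][C@H](C=O)[C@@H](C)[CH:3]=[CH:4]1.O=[C:1]=[O:2]`, and how does this step stand in its class? The step drawn here, read from left to right, is a retro-Diels-Alder loss of carbon dioxide from the bicyclic adduct of a 2-pyrone and an alkene.

C3-C1 and C9-O2 break, and no bond forms between atoms that were apart. The reactant `COC(=O)[C:5]1=[CH:4][C@@H:3]2[C:1](=O)[O:2][C@H:9]1[C@H](C=O)[C@H]2C` holds a six-membered carbon ring with one ring double bond, spanned by a two-atom bridge of one oxygen and one carbonyl carbon. C3 and C9 are the two bridgeheads. C3 bears one hydrogen and is joined to C4, to C1 and to the ring carbon with the methyl group, while C9 bears one hydrogen and is joined to C5, to O2 and to the ring carbon with the formyl group. C1 carries O2, a carbonyl oxygen and C3. C5 bears the methyl ester group and is double-bonded to C4, which carries one hydrogen.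

Two separate molecules stand on the product side. The bridge leaves as carbon dioxide `O=[C:1]=[O:2]`, in which O2-C1 rises to a double bond beside the carbonyl group that C1 already has. The other product is the six-membered ring `COC(=O)[C:5]1=[CH:9][C@H](C=O)[C@@H](C)[CH:3]=[CH:4]1`, which has two ring double bonds. C3-C4 rises to a double bond, C5-C9 rises to a double bond, and C4-C5 drops to a single bond between them. In this ring the methyl-bearing carbon is joined to C3 and the formyl-bearing carbon to C9.

Electronic energies in the gas phase are used throughout; by reaction energy is meant the difference between the separate, relaxed molecules of the two sides; one set of geometries, optimised at B3LYP-D3(BJ)/def2-SVP, serves both levels. The reaction energy of this step is -7.7 kcal/mol at B3LYP/def2-SVP, -1.3 kcal/mol at B3LYP-D3(BJ)/def2-SVP; the shift is +6.4 kcal/mol. Among the 384 steps counted for this class, the shift has its median at +6.2 kcal/mol; +5.5 kcal/mol to +7.2 kcal/mol holds eight of ten; this step is among those counted and lies inside that span. As to a further step of the class, the class's rule gives that step's reaction energy at B3LYP-D3(BJ)/def2-SVP as the one at B3LYP/def2-SVP plus 6.2 kcal/mol, allowing 1.0 kcal/mol, as far as that span reaches from the median; what the margin covers is the shift's spread among the counted steps, not the error of either level. Applied to this step, the rule turns -7.7 kcal/mol into -1.5 kcal/mol (plus 6.2 kcal/mol), where B3LYP-D3(BJ)/def2-SVP gives -1.3 kcal/mol, a gap of 0.2 kcal/mol, inside the margin.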